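I start at the reactant end of the path, with the two molecules as drawn. The whole step is `COC(=O)[C:4](C)=[N+:6]=[N-:7].[CH2:2]=[S:1]>>COC(=O)[C@@:4]1(C)[N:6]=[N:7][CH2:2][S:1]1`.

I take the left side first. One partner is the diazo compound. C4 carries a methyl group and an ester group, and it is bonded to N6. N6 is bonded to the terminal N7. N6 bears the positive formal charge and N7 the negative one. The other partner is tiny: C2 is a methylene end with two hydrogens, double-bonded to S1.

Now the right side. C4 is bonded to S1, and N7 is bonded to C2. I walk round the new ring: C4, N6, N7, C2, S1, and back to C4. That makes five atoms. N6 and N7 sit side by side in it, with C2 on N7 and S1 on C4. The methyl group and the ester group stay on C4 on both sides of the arrow. The formal charges on N6 and N7 are gone.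

The step drawn here, read from left to right, is a 1,3-dipolar cycloaddition of a diazo compound to a thiocarbonyl group.

I write down the changes and commit to them. Two bonds form, C4-S1 and N7-C2. C4-N6 drops to a single bond. S1-C2 drops to a single bond.

Now I need numbers, and I fix their terms. What follows is electronic energy at B3LYP-D3(BJ)/def2-SVP in the gas phase, with each barrier counted from the complex of the two partners, wherever nothing else is named. Bond orders are Wiberg bond orders in the IAO basis.

The atoms I watch are C4 with S1, and N7 with C2. 1% into the stretch of the path in which the bonds change, the electronic energy at B3LYP-D3(BJ)/def2-SVP in the gas phase stands at 1.2 kcal/mol above the complex of the two partners; C4-S1 is 2.80 Å long (bond order 0.09), N7-C2 is 2.64 Å long (0.10).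

Where does the transition state lie? 41% of the stretch of the path in which the bonds change lies before the transition state.

How high does it stand? The climb comes out as a barrier of 5.4 kcal/mol above the complex of the two partners, in electronic energy at B3LYP-D3(BJ)/def2-SVP in the gas phase. Beside it stands a barrier of 6.3 kcal/mol above the complex of the two partners, in electronic energy at ωB97M-V/def2-TZVP//B3LYP-D3(BJ)/def2-SVP in the gas phase.

I note the shape of the change as well. Along the path the bonds change in one stage.

How far have the two forming bonds come at that saddle point? At the transition state the two forming bonds stand, on average, at 31% of their change in bond order; under 40% counts as early and over 60% as late, so it is early; the per cent of the stretch measures something else, the place on the way.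

I also note its geometry. There the reacting atoms form a ring of five atoms, and the shape is s-trans: the non-reacting carbonyl group on C4 has its oxygen on the side of its bond to C4 away from the double bond C4-N6.

I go on along the path and return to C4-S1 and N7-C2. 97% into the stretch of the path in which the bonds change, the electronic energy at B3LYP-D3(BJ)/def2-SVP in the gas phase stands at 18.2 kcal/mol below the complex of the two partners; C4-S1 is 2.03 Å long (bond order 0.84), N7-C2 is 1.49 Å long (0.99).

The point at 97% of that stretch is not the path's end: its energy stands 4.4 kcal/mol above the minimum at the product end of the path. The calculation gives a reaction energy that comes to -22.6 kcal/mol between the minima at the two ends of the path, in electronic energy at B3LYP-D3(BJ)/def2-SVP in the gas phase. For steps of this kind the more reliable ωB97M-V/def2-TZVP puts the reaction energy about 8 kcal/mol lower than B3LYP-D3(BJ)/def2-SVP does, which would make it about -31 kcal/mol for this step.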